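`C[C:9](=[CH2:5])[NH:1][CH2:4][CH2:2]O`

The carbon-carbon bonds to be made and broken, C2-C5 and C2-C4, stand in the reaction `C[C:9](=[CH2:5])[NH:1][CH2:4][CH2:2]O>>C/[C:9]([CH2:5][CH2:2]O)=[NH+:1]/[CH2-:4]`. The steps classed with this one are steps that start from one molecule, taken from a public data set and computed anew; they share one pattern of bonds with it: a carbon-carbon bond forms, a carbon-carbon bond breaks, a carbon-nitrogen single bond becomes a double bond and a carbon-carbon double bond becomes a single bond. Of a structure only the changing bonds, and which of them have an atom in common, decide on membership; 9 non-hydrogen atoms is the largest member's size. The reactant is a single open-chain molecule built around N1, a secondary amine nitrogen that bears one hydrogen and links two carbon arms. One arm is an alkene unit: C9, which stands on N1 and carries a methyl group, is double-bonded to C5, a terminal methylene carbon. The other arm is a two-carbon chain: the methylene carbon C4 stands on N1, and the methylene carbon C2 at the far end carries the hydroxyl group. In the step, C2-C4 breaks, C2-C5 forms and C9-C5 drops to a single bond. The product is again an open chain, and its new link is C2-C5: C5, now a methylene carbon, joins C9 to C2, and a hydroxyethyl chain hangs on C9. C4 is now a terminal carbon with two hydrogens on N1, and it bears a formal negative charge. N1 bears its hydrogen, a formal positive charge and, as drawn, a double bond to C9. The two formal charges cancel, and the molecule as a whole is neutral. B3LYP-D3(BJ)/def2-SVP for energies, geometries and harmonic frequencies alike, an ideal gas at 298.15 K and 1 atm; in this class one molecule passes through the saddle point, and barriers count from the minimum at the reactant end of the path. A Gibbs free energy of activation adds to the electronic barrier the changes in zero-point energy, thermal enthalpy and, times minus the temperature, entropy. This step's barrier: 74.1 kcal/mol in electronic energy, 72.8 kcal/mol in free energy; the correction is -1.3 kcal/mol. Counted over 36 of the class's steps, the correction has a median of -2.3 kcal/mol; the middle four fifths reach from -3.8 kcal/mol to -0.8 kcal/mol; the step told here lies inside that range. A margin of 1.5 kcal/mol around the electronic barrier less 2.3 kcal/mol took in at least four in five of these steps: keep it for a further step. The rule's answer for this step is 71.8 kcal/mol, the calculated barrier 72.8 kcal/mol; they part by 1.0 kcal/mol: inside the margin.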